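A: In `CS[C:5](=[S:8])[O:7][CH2:3]/[CH:1]=[CH:9]/C1CC1>>CS[C:5]([S:8][C@H:9](C1CC1)[CH:1]=[CH2:3])=[O:7]`, S8-C9 has to form and O7-C3 has to break. The step drawn here, read from left to right, is a [3,3] rearrangement of an O-allylic thiono compound to the S-allylic thiolo compound, drawn as one step.

B: What else changes between the two drawings?

A: C5-O7 rises to a double bond, and S8-C5 drops to a single bond. On the carbon chain, C3-C1 rises to a double bond and C1-C9 drops to a single bond.

B: Which groups sit on the reacting atoms?

A: C5 carries the methylthio group, C9 carries the cyclopropyl ring, and C3 is a methylene end. S8, C5, O7, C3, C1 and C9 make up the reacting ring of six atoms, and the saddle point has it as a boat.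

B: How long are the two key bonds at that saddle point?

A: The optimised structure has lengths of 2.68 Å for S8-C9 and 2.01 Å for O7-C3 at the transition state. For comparison, the two ends of the path offer an O7-C3 distance of 1.45 Å at the reactant end of the path and an S8-C9 distance of 1.86 Å at the product end of the path.

B: How far has each bond come, and in what sequence?

A: The charges are IAO charges and the bond orders are of Wiberg's kind, in the IAO basis, at B3LYP-D3(BJ)/def2-SVP. On that scale, O7-C3 stands at 62% of its change in bond order at the transition state, and S8-C9 stands at 27% of its change in bond order. As for the sequence, along the path O7-C3 changes before S8-C9.

B: Where does that place the saddle point between reactant and product?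

A: The two forming and breaking bonds have made 45% of their change in bond order on average at the transition state, and this is a central transition state. Over the whole path, along the path the bonds change in one stage.

B: Which bond carries the motion across the saddle point?

A: Of the stretching of the two forming and breaking bonds in the imaginary mode, O7-C3 makes up 77%.

B: What happens to the charge on O7 as C3 departs from it?

A: The calculation has a charge of -0.30 e on O7 at the reactant end of the path and then a charge of -0.40 e on O7 at the transition state.

B: How high is the pass?

A: Here the level is ωB97M-V/def2-TZVP//B3LYP-D3(BJ)/def2-SVP in the gas phase, energies are told in electronic energy and a barrier is measured from the reactant at its lowest located minimum, save where something else is named. The climb comes out as a barrier of 28.9 kcal/mol above the reactant at its lowest located minimum, in electronic energy at ωB97M-V/def2-TZVP//B3LYP-D3(BJ)/def2-SVP in the gas phase.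

B: And where does the step end?

A: It closes with a -11.1 kcal/mol reaction energy between the reactant and the product, each at its lowest located minimum, in electronic energy at ωB97M-V/def2-TZVP//B3LYP-D3(BJ)/def2-SVP in the gas phase.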